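`COc1cc([C@@H]2C(C#N)=C(SCC(=O)Nc3cccc4ccccc34)N([C:5](=[O:8])[O:3][C:2](C)(C)[CH3:7])C3=C2C(=O)CCC3)ccc1O`

What does it cost to hand H7 from C7 over to O8 of the carbamate while O3-C2 breaks?

The step as drawn: `COc1cc([C@@H]2C(C#N)=C(SCC(=O)Nc3cccc4ccccc34)N([C:5](=[O:8])[O:3][C:2](C)(C)[CH3:7])C3=C2C(=O)CCC3)ccc1O>>COc1cc([C@@H]2C(C#N)=C(SCC(=O)Nc3cccc4ccccc34)N([C:5]([OH:8])=[O:3])C3=C2C(=O)CCC3)ccc1O.C[C:2](C)=[CH2:7]`

The reaction is a loss of isobutene from a tert-butyl carbamate.

Reading the left side: the ring nitrogen carries C5, which has a double bond to O8 and a single bond to O3. O3 is bonded to C2, the central carbon of the tert-butyl group. C7 is one of the three methyl carbons on C2, and H7 sits on C7. The two other methyl groups stay on C2 as spectators in the drawing. On the right, C5 carries the former H7 on O8 and has a double bond to O3, and C2 and C7 are joined by a double bond in isobutene.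

So one bond forms, O8-H7, and two break, O3-C2 and C7-H7. C5-O8 turns into a single bond, while C5-O3 and C2-C7 each rise to a double bond.

Open questions: at the transition state, how far apart are O3 and C2, and does H7 stand nearer to C7 or to O8? How much bonding is left in each of these bonds?

Reference values for the reactant: O3-C2 measuring 1.48 Å at the path's reactant end and C7-H7 measuring 1.09 Å at the reactant end. The new bond has its own reference, O8-H7 measuring 0.99 Å at the product end of the path. The saddle point shows lengths of 1.50 Å for O8-H7 and 2.43 Å for O3-C2 and 1.22 Å for C7-H7 in the transition state.

Note for later: Wiberg bond orders are those of GFN2-xTB. The three bonds around H7 and C2 come out with O3-C2 with a bond order of 0.08 at the transition state, C7-H7 with a bond order of 0.58 and O8-H7 with a bond order of 0.22. The bonds of the carbamate carbon and of the isobutene unit show C5-O8 with a bond order of 1.41, C5-O3 with a bond order of 1.60 and C2-C7 with a bond order of 1.37.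

Now the cost. Gas-phase electronic energy is meant, counted from the path's first minimum. Both energies and geometries rest on a neural network potential, OrbMol v2. The potential mimics ωB97M-V in def2-TZVPD. The electronic energies were corrected by a small network trained on like steps at the potential's target DFT level.

For this step the calculation arrives at a 37.1 kcal/mol barrier. The barrier is that of one initial conformer.

And where do the products stand? The step closes with a 12.2 kcal/mol reaction energy between the path's two minima, where the products remain together as one complex. Zero-point energy is missing from the electronic energies, and a hydrogen moves in this step.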